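How far along its path does the saddle point of this ring closure lie, and where does it stand among steps of its own kind?

Begin at the reactant end of the path, before any bond has started to change, where the molecule is one open chain, `C=C/C(=C/COC/C=C/C(F)(F)F)OC`. The whole step, with its reacting atoms labelled, is `CO/[C:5]([CH:4]=[CH2:3])=[CH:8]\COC/[CH:2]=[CH:1]/C(F)(F)F>>CO[C:5]1=[CH:4][CH2:3][C@@H:1](C(F)(F)F)[C@@H:2]2COC[C@H:8]12`. As drawn, from left to right, this step is an intramolecular Diels-Alder reaction.

Walk along the chain and see what each reacting atom bears. C3 is a methylene end, double-bonded to C4, and C4 carries one hydrogen. C4 is single-bonded to C5, and C5 is double-bonded to C8, which gives four carbons in a row with two conjugated double bonds. C5 bears a methoxy group. C8 bears one hydrogen and the start of a tether of three atoms: a methylene group, an ether oxygen and a second methylene group. That tether ends at C2, which bears one hydrogen and is double-bonded to C1. C1 bears one hydrogen and a trifluoromethyl group.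

Now read across the arrow. Two bonds form in this step. C3-C1 forms between the methylene end and the carbon bearing the trifluoromethyl group. C8-C2 forms between the two carbons at the ends of the tether. C3-C4 drops to a single bond, C5-C8 drops to a single bond, and C1-C2 drops to a single bond. C4-C5 rises to a double bond.

The product, `CO[C:5]1=[CH:4][CH2:3][C@@H:1](C(F)(F)F)[C@@H:2]2COC[C@H:8]12`, has two rings. A six-membered carbon ring holds the one remaining carbon-carbon double bond, and a five-membered ring containing the ether oxygen shares an edge with it. The methoxy group stays on C5, which is now a doubly bonded ring carbon. The trifluoromethyl group stays on C1, which is now a saturated ring carbon beside C2. C3 is now a ring methylene group between C4 and C1. At the saddle point the two rings meet at C8-C2, and the ring fusion there is cis.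

A bond's progress is the share made of its change in Wiberg bond order from end to end of the path; the energies, electronic, in the gas phase, at B3LYP-D3(BJ)/def2-SVP, count from the minimum at the reactant end of the path. This step's barrier is 18.5 kcal/mol and its reaction energy -43.4 kcal/mol. At the saddle point C3-C1 measures 2.38 Å (bond order 0.29) and C8-C2 measures 2.21 Å (bond order 0.34). On the mean the two forming bonds have come 32% of their way at the saddle point; the 342 steps of its class computed alike show a median of 35%, eight of ten between 33% and 37%: this step lies at the lower edge of that span, within a point of its end. Halved at the median of their reaction energies, -36.4 kcal/mol, these steps show a median of 34% at the saddle points of the more downhill half and of 36% in the other half: in this class the bonds have come less far at the saddle points of the more downhill steps; this step is of the more downhill half. The 167 classes computed alike, cut in three by their median reaction energies: in the most downhill third (-107.9 kcal/mol to -35.0 kcal/mol) the classes' saddle points lie at a median of 26%, in the middle third at 39%, in the third at the uphill end (-7.8 kcal/mol to +38.4 kcal/mol) at 51%; this step's class, at -36.4 kcal/mol, is of the first third; for related steps textbooks know this direction, the more downhill the earlier the saddle point, as the Hammond postulate. Within 2 points of the median of this step's class: there lie eight of ten or more of its steps, and so much a next step of the class has to allow for; less far the more downhill that next step is.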